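`C[C:3](=O)[C@:7]1(C)[CH:8]=[CH:5][C:1](C(=O)C(F)(F)F)=[CH:9]1`

The ring of the reactant is five-membered and holds two double bonds. Ring carbon C7 carries a methyl group and an acetyl group, attached through its carbonyl carbon C3. Its neighbour C9 carries a hydrogen and is double-bonded to C1, and C1 bears the trifluoroacetyl group. The reaction as drawn is `C[C:3](=O)[C@:7]1(C)[CH:8]=[CH:5][C:1](C(=O)C(F)(F)F)=[CH:9]1>>C[C:3](=O)[C@@H:9]1[C:7](C)=[CH:8][CH:5]=[C:1]1C(=O)C(F)(F)F`. C3-C9 forms and C3-C7 breaks. C7-C8 rises to a double bond and C1-C5 rises to a double bond, while C9-C1 drops to a single bond and C5-C8 drops to a single bond.

The step drawn here, read from left to right, is a [1,5]-sigmatropic shift of an acyl group around a cyclopentadiene ring.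

The forecaster pictured the acetyl carbon C3 taking up electron density from the diene during the stretch of C3-C7. The trifluoroacetyl group on C1 should make the ring a poorer donor and so should raise the barrier. Loss of the quaternary center at C7 should help the shift. The product should gain a more substituted diene and should place the acetyl group on a carbon with a hydrogen. The forecaster concluded that the product would lie below the reactant.

The level is ωB97M-V/def2-TZVP//B3LYP-D3(BJ)/def2-SVP in the gas phase and the energies are given in electronic energy, unless something else is named; a barrier is counted from the reactant at its lowest located minimum. The calculation arrives at a barrier of 24.6 kcal/mol in electronic energy above the reactant at its lowest located minimum at ωB97M-V/def2-TZVP//B3LYP-D3(BJ)/def2-SVP in the gas phase. The blind forecast of 24.0 kcal/mol for the barrier in electronic energy above the reactant at its lowest located minimum at ωB97M-V/def2-TZVP//B3LYP-D3(BJ)/def2-SVP in the gas phase lies 0.6 kcal/mol under the calculated value and counts as a hit.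

This bare electronic figure is the first of several kinds of energy for one saddle point. Zero-point energy is the vibrational energy that a molecule keeps even in its lowest vibrational state. With this term the saddle point stands at a barrier of 23.3 kcal/mol in electronic energy with zero-point energy above the reactant at its lowest located minimum at ωB97M-V/def2-TZVP//B3LYP-D3(BJ)/def2-SVP in the gas phase. Enthalpy gives a barrier of 23.3 kcal/mol in enthalpy above the reactant at its lowest located minimum at ωB97M-V/def2-TZVP//B3LYP-D3(BJ)/def2-SVP in the gas phase. Free energy brings a barrier of 23.8 kcal/mol in free energy (harmonic, 1 atm) above the reactant at its lowest located minimum at ωB97M-V/def2-TZVP//B3LYP-D3(BJ)/def2-SVP in the gas phase. Going from electronic energy to free energy (harmonic, 1 atm) at B3LYP-D3(BJ)/def2-SVP in the gas phase moves the barrier, counted from the reactant at its lowest located minimum, by 0.8 kcal/mol, which counts as about the same. Treating the low modes after Grimme yields a barrier of 23.4 kcal/mol in free energy (low modes after Grimme, 1 atm) above the reactant at its lowest located minimum at ωB97M-V/def2-TZVP//B3LYP-D3(BJ)/def2-SVP in the gas phase. A change of standard state comes next, with a barrier of 23.8 kcal/mol in free energy (harmonic, 1 M) above the reactant at its lowest located minimum at ωB97M-V/def2-TZVP//B3LYP-D3(BJ)/def2-SVP in the gas phase and a barrier of 23.4 kcal/mol in free energy (low modes after Grimme, 1 M) above the reactant at its lowest located minimum at ωB97M-V/def2-TZVP//B3LYP-D3(BJ)/def2-SVP in the gas phase.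

The count can also start elsewhere, at the minimum that the path itself reaches on the reactant side. From that zero the calculation has a barrier of 24.6 kcal/mol in electronic energy above the minimum at the reactant end of the path at ωB97M-V/def2-TZVP//B3LYP-D3(BJ)/def2-SVP in the gas phase.

The step leads to the product `CC(=O)[C@@H]1C(C)=CC=C1C(=O)C(F)(F)F`. The path ends on a reaction energy in electronic energy between the minima at the two ends of the path at ωB97M-V/def2-TZVP//B3LYP-D3(BJ)/def2-SVP in the gas phase that comes to -1.9 kcal/mol. Beside it stands a reaction energy in electronic energy between the minima at the two ends of the path at B3LYP-D3(BJ)/def2-SVP in the gas phase that comes to -4.3 kcal/mol. The relaxed molecules yield a reaction energy in electronic energy between the separate, relaxed molecules of the two sides at ωB97M-V/def2-TZVP//B3LYP-D3(BJ)/def2-SVP in the gas phase that comes to -6.1 kcal/mol. The blind forecast of -4.0 kcal/mol for the reaction energy in electronic energy between the separate, relaxed molecules of the two sides at ωB97M-V/def2-TZVP//B3LYP-D3(BJ)/def2-SVP in the gas phase lies 2.1 kcal/mol over the calculated value.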